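`C=C[N:4]=[N+:1]=[N-:2].FC(F)(F)C[C:7]#[CH:8]>>C=C[n:4]1[n:1][n:2][cH:8][c:7]1CC(F)(F)F`

`CC(C)(C)[N:4]=[N+:1]=[N-:2].FC(F)(F)C[C:7]#[CH:8]>>CC(C)(C)[n:4]1[n:1][n:2][cH:8][c:7]1CC(F)(F)F`

Read from left to right, both reactions drawn here are of one class: each is a 1,3-dipolar cycloaddition of an azide to an alkyne.

One change separates the two drawings: the group on N4 of the azide, a vinyl group in the vinyl member and a tert-butyl group in the tert-butyl member. Each azide is a chain of three nitrogens, N4, N1 and N2, with N4 carrying the group, N1 drawn with the formal plus charge and N2, the free end, with the formal minus charge. In the vinyl group, the carbon bonded to N4 is double-bonded to a terminal methylene carbon; in the tert-butyl group, the carbon bonded to N4 bears three methyl groups. The partner is identical in both members: a terminal alkyne with the triple bond C7-C8, a hydrogen on C8, and on C7 a methylene carrying a trifluoromethyl group. In both members N4-C7 forms and N2-C8 forms, and no bond is drawn as breaking. The changed group stands directly on N4, an atom that gains a bond. Each product is a five-membered triazole ring of N4, N1, N2, C8 and C7, with the vinyl or tert-butyl group still on N4, the methylene and its trifluoromethyl group on C7, and the hydrogen on C8.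

Which barrier is the lower is said only for gaps over 1.0 kcal/mol; for either member a barrier is the height above the separated molecules; electronic energy and the gas phase apply to every barrier here; one set of geometries, from B3LYP-D3(BJ)/def2-SVP, serves both levels.

At B3LYP/def2-SVP the barrier is 19.1 kcal/mol for the vinyl member and 21.1 kcal/mol for the tert-butyl member; between the two lies a gap of 2.0 kcal/mol, the vinyl member being the lower.

The vinyl member comes to a barrier of 13.9 kcal/mol at B3LYP-D3(BJ)/def2-SVP, the tert-butyl member to one of 14.7 kcal/mol: 0.8 kcal/mol apart, and so too close to call.

From B3LYP/def2-SVP to B3LYP-D3(BJ)/def2-SVP the vinyl member's barrier moves by -5.2 kcal/mol and the tert-butyl member's by -6.4 kcal/mol; the gap between the two, counted as the tert-butyl member's barrier less the vinyl member's, changes from +2.0 kcal/mol to +0.8 kcal/mol, by 1.2 kcal/mol.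

For the 510 pairs counted in this class, which 385 reactions make up, barriers move by 6.4 kcal/mol in the median, gaps by 0.6 kcal/mol, each taken without its sign; in eight of ten pairs the gap moves by 1.4 kcal/mol at most; 263 of the pairs have a gap that is called at B3LYP/def2-SVP: at B3LYP-D3(BJ)/def2-SVP the order is kept in 197 of these, turned round in 7 and too close to call in 59; this pair is among those counted.

When a further pair of the class is taken up, the gap at B3LYP-D3(BJ)/def2-SVP is estimated as the gap at B3LYP/def2-SVP, plus or minus 1.4 kcal/mol in eight cases of ten; the barriers themselves move at least twice as far: 6.4 kcal/mol in the median against 0.6 kcal/mol; the 1.4 kcal/mol comes from the spread of the gaps' moves and says nothing of the error of either level.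

This pair's own move of the gap, 1.2 kcal/mol, lies within the 1.4 kcal/mol that covers eight cases of ten; the order of the two is called at B3LYP/def2-SVP and too close to call at B3LYP-D3(BJ)/def2-SVP.

How often such an estimate holds was counted on some computed cases of the class; for further cases it may hold less often.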